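Step to keep for later, as drawn: `C/N=[C:1](N)/[C:3](=[C:6](\C)N)[NH2:9]>>C/N=[C:1](\N)[C:6](C)(N)[C-:3]=[NH2+:9]`. What is called its class here: steps of two public data sets, computed anew, whose bonds form, break and change in order between the same elements and in the same pattern as this one's.

On the left, C1 is an amidine carbon: it carries an amino group, has a double bond to a nitrogen bearing a methyl group, and is tied by a single bond to C3. C3 is the neighbouring alkene carbon; it carries the amino nitrogen N9 and has a double bond to C6. C6 ends the chain with a methyl group and an amino group of its own. So the reactant is an open-chain neutral molecule with four nitrogens, no ring and no formal charge on any atom.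

Now what changes. C1 leaves C3 and ends up on C6: the C1-C6 bond forms and the C1-C3 bond breaks, all in the same step. C3-C6 drops to a single bond, and C3-N9 rises to a double bond. That makes one bond formed, one broken and two changing order. No hydrogen changes place: N9 keeps both of its hydrogens, and the methyl and amino groups on C6 stay there.

New in the product: C6 is a quaternary carbon, bonded to C1, C3, its methyl group and its amino group. C3 has two neighbours, C6 and N9, and carries a formal negative charge, while N9 carries a formal positive charge. The amidine unit stays intact as drawn, now attached through C6.

At the saddle point C1, C3 and C6 form a three-atom ring, and C3-N9 lies outside it.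

Geometries from B3LYP-D3(BJ)/def2-SVP; on them electronic energies in the gas phase, barriers from the minimum at the reactant end of the path. The barrier of this step: 61.1 kcal/mol at B3LYP/def2-SVP; 61.0 kcal/mol at B3LYP-D3(BJ)/def2-SVP; the move, -0.1 kcal/mol. Eight of ten of the 116 steps of its class computed alike show a move between -0.6 kcal/mol and +0.3 kcal/mol, with a median of -0.1 kcal/mol: this step lies inside that span. Between B3LYP/def2-SVP and B3LYP-D3(BJ)/def2-SVP the class's median move is small, -0.1 kcal/mol: on a next step of this class computed alike it is the allowance that counts: 0.5 kcal/mol around the barrier at B3LYP/def2-SVP with the median added, as in eight of ten or more of these steps. For this step the sum is 61.0 kcal/mol and the barrier at B3LYP-D3(BJ)/def2-SVP 61.0 kcal/mol: 0.0 kcal/mol apart, within the allowance; taken as it is, the barrier at B3LYP/def2-SVP misses that at B3LYP-D3(BJ)/def2-SVP by 0.1 kcal/mol; this step is itself among the 116 steps counted.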